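`CCC(=O)[C@H:4]([CH:5]=[CH2:8])[N+:9](C)(C)[O-:2]>>CCC(=O)/[CH:4]=[CH:5]/[CH2:8][O:2][N:9](C)C`

`CC[C@H:4]([CH:5]=[CH2:8])[N+:9](C)(C)[O-:2]>>CC/[CH:4]=[CH:5]/[CH2:8][O:2][N:9](C)C`

Read from left to right, both reactions drawn here are of one class: each is a [2,3]-Meisenheimer rearrangement of an allylic amine oxide.

The single change between the two structures lies on C4: the propanoyl member carries a propanoyl group there, its carbonyl carbon bonded directly to C4, and the ethyl member carries an ethyl group in that position. Each reactant is an allylic amine oxide. N9 bears two methyl groups, C4 and O2, with a positive formal charge on N9 and a negative one on O2. C4 also bears one hydrogen and is joined to C5, which is double-bonded to the terminal methylene carbon C8. The five atoms O2, N9, C4, C5 and C8 form the reacting chain in both members. In both reactions C8-O2 forms and C4-N9 breaks, while O2 stays bonded to N9. C5-C4 rises to a double bond, and C8-C5 drops to a single bond. The changed group stands on a reacting atom, C4, an atom that loses a bond. Each product is an open chain: a neutral dimethylamino nitrogen N9 bonded to O2, O2 bonded to C8, and a trans double bond between C5 and C4. In the propanoyl member's product this double bond carries the propanoyl group at C4; in the ethyl member's product it carries the ethyl group there.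

The level B3LYP-D3(BJ)/def2-SVP and the gas phase apply to every barrier here; gaps of 1.0 kcal/mol or less are left uncalled; each structure is optimised at B3LYP-D3(BJ)/def2-SVP, and the harmonic frequencies are computed on it at the same level; for either member a barrier is the height above the reactant at its lowest located minimum; a free energy here means 298.15 K and an ideal gas at 1 atm for every molecule.

In electronic energy one finds a barrier of 8.8 kcal/mol for the propanoyl member and of 10.6 kcal/mol for the ethyl member: the propanoyl member has the lower barrier, by 1.8 kcal/mol.

The propanoyl member's barrier stands at 6.8 kcal/mol and the ethyl member's at 9.5 kcal/mol in free energy; the gap is 2.7 kcal/mol, and the lower barrier is the propanoyl member's.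

The propanoyl member's barrier moves by -2.0 kcal/mol from electronic energy to free energy, the ethyl member's by -1.1 kcal/mol; the gap, the ethyl member's barrier less the propanoyl member's, goes from +1.8 kcal/mol to +2.7 kcal/mol: a move of 0.9 kcal/mol.

Over 196 counted pairs, made of 103 reactions of this class, barriers move by 1.2 kcal/mol in the median, gaps by 0.6 kcal/mol, each taken without its sign; in eight of ten pairs the gap moves by 1.0 kcal/mol at most; of the 110 pairs whose gap is called in electronic energy, the order in free energy is the same in 94, the reverse in none and too close to call in 16; the class's count takes in this pair too.

As for a further pair of this class, the gap in electronic energy stands for the gap in free energy, give or take 1.0 kcal/mol in eight cases of ten; the barriers themselves move at least twice as far: 1.2 kcal/mol in the median against 0.6 kcal/mol; these numbers leave aside how near the harmonic treatment comes to the truth.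

Here the gap moves by 0.9 kcal/mol, which is within the allowance of 1.0 kcal/mol; the propanoyl member has the lower barrier in electronic energy and in free energy alike: the order holds.

How often such an estimate holds was counted on some computed cases of the class; for further cases it may hold less often.

With the geometries unchanged, a better level, ωB97M-V/def2-TZVP, gives electronic barriers of 18.3 kcal/mol for the propanoyl member and 21.1 kcal/mol for the ethyl member.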